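`COC(=O)[C:9]1=[C:4](c2ccc(F)cc2)[O:1][C:3](=[O:2])[C:5]1=[O:7]`

Let's start with what you can read off the drawing. You have a five-membered ring made of O1, C3, C5, C9 and C4. C4 carries a fluorophenyl group, and its neighbour C9 carries a methyl ester group. C3 and C5 are neighbours too, and each bears a carbonyl oxygen: O2 on C3, O7 on C5. The ring oxygen O1 joins C3 to C4. Here is the step as drawn: `COC(=O)[C:9]1=[C:4](c2ccc(F)cc2)[O:1][C:3](=[O:2])[C:5]1=[O:7]>>COC(=O)[C:9]([C:4](c1ccc(F)cc1)=[O:1])=[C:5]=[O:7].[C-:3]#[O+:2]`. The step drawn here, read from left to right, is a loss of carbon monoxide from a furan-2,3-dione to an alpha-oxoketene.

Which bonds go? Two bonds break, O1-C3 and C3-C5, and both of them end at C3. So C3 leaves the ring with O2 attached. C9-C4 drops to a single bond. O1-C4 rises to a double bond, C5-C9 rises to a double bond too, and C3-O2 rises to a triple bond.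

What would you expect from these structures? The forecaster reasoned that C3-C5 would be the weak link because it joins two carbonyl carbons. It thought O1-C3 would be stabilised by conjugation of the ring oxygen with the C3 carbonyl. From that it concluded that C3-C5 should stretch first and O1-C3 should lag. The path was expected to run in two stages through a single saddle. The forecaster judged that the transition state should come only once C3-C5 was largely broken, which would make it late. It reasoned that the heating would not need to be harsh, and it guessed a figure for the barrier to match.

Now follow the path. The level is B3LYP-D3(BJ)/def2-SVP in the gas phase and the energies are given in electronic energy, unless something else is named; a barrier is counted from the minimum at the reactant end of the path. The charges are IAO charges and the bond orders are of Wiberg's kind, in the IAO basis. Keep your eye on O1-C3 and C3-C5: 2% into the stretch of the path in which the bonds change, the electronic energy at B3LYP-D3(BJ)/def2-SVP in the gas phase stands at 8.5 kcal/mol above the minimum at the reactant end of the path; O1-C3 is 1.47 Å long (bond order 0.87), C3-C5 is 1.61 Å long (0.84).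

Where does the transition state lie? The transition state lies at 49% of the stretch of the path in which the bonds change. Read O1-C3 and C3-C5 again: 50% into the stretch of the path in which the bonds change, the electronic energy at B3LYP-D3(BJ)/def2-SVP in the gas phase stands at 31.3 kcal/mol above the minimum at the reactant end of the path; O1-C3 is 2.08 Å long (bond order 0.23), C3-C5 is 2.10 Å long (0.34).

Do the two bonds change together or one after the other? The blind forecast that C3-C5 would change before O1-C3 along the path does not hold: along the path O1-C3 changes before C3-C5. Take each bond alone: O1-C3 is half changed at 26% of the stretch of the path in which the bonds change, and C3-C5 is half changed at 43% of that stretch. At the transition state, C3-C5 is less advanced than O1-C3. Now the position of the saddle: the blind forecast that the transition state would be late holds: the two breaking bonds have made 68% of their change in bond order at the transition state, on average: by that measure (under 40% early, over 60% late) it is late; where it lies on the way, in per cent of the stretch, is another measure. The blind forecast that the path would run in two stages does not hold: the path runs in one stage.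

How high is the climb? The calculation gives a 28.2 kcal/mol barrier in electronic energy above the minimum at the reactant end of the path at ωB97M-V/def2-TZVP//B3LYP-D3(BJ)/def2-SVP in the gas phase. The path itself carries a 31.3 kcal/mol barrier in electronic energy above the minimum at the reactant end of the path at B3LYP-D3(BJ)/def2-SVP in the gas phase. The blind forecast of 30.0 kcal/mol for the barrier in electronic energy above the minimum at the reactant end of the path at B3LYP-D3(BJ)/def2-SVP in the gas phase lies 1.3 kcal/mol under the calculated value and counts as a hit.

The point at 50% of the stretch of the path in which the bonds change is not the path's end: its energy stands 12.5 kcal/mol above the minimum at the product end of the path. The step comes with a reaction energy of 18.8 kcal/mol in electronic energy between the minima at the two ends of the path at B3LYP-D3(BJ)/def2-SVP in the gas phase. B3LYP-D3(BJ)/def2-SVP puts this step's reaction energy too high: on the same geometries ωB97M-V/def2-TZVP gives +9.8 kcal/mol.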